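I start with what is drawn. One partner is `C=CC[N+:3](=[CH2:6])[O-:2]`: N3 carries an allyl group, a formal positive charge, the methylene C6 by a double bond, and the negatively charged O2. The other partner is `[CH2:8]=[CH:1]CC#N`: C8 is a bare methylene end, and C1 carries the cyanomethyl group. The product is `C=CC[N:3]1[CH2:6][CH2:8][C@@H:1](CC#N)[O:2]1`. C6-C8 forms and O2-C1 forms in the same step. C6-N3 drops to a single bond, and C8-C1 drops to a single bond. The reacting atoms make a ring of five atoms at the transition state, and its shape is exo.

Now what one would expect from the structures alone. The forecaster reasoned that the cyano group should act only weakly through its methylene spacer, so that the alkene would behave like an unactivated terminal one. It reasoned that the dipole, unsubstituted at carbon, should be reactive but not strongly polarised. The barrier was therefore expected to lie in the typical range for an addition of this kind. For the reaction energy, the forecaster argued that trading two pi bonds for two sigma bonds should release energy, and that the cost of the new ring would temper the release.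

I need a convention for the energies: barriers are counted from the separated molecules; unless something else is named they are given in electronic energy, in the gas phase, at ωB97M-V/def2-TZVP//B3LYP-D3(BJ)/def2-SVP. The saddle point then stands as an 8.3 kcal/mol barrier in electronic energy above the separated molecules at ωB97M-V/def2-TZVP//B3LYP-D3(BJ)/def2-SVP in the gas phase. The blind forecast of 15.5 kcal/mol for the barrier in electronic energy above the separated molecules at ωB97M-V/def2-TZVP//B3LYP-D3(BJ)/def2-SVP in the gas phase was 7.2 kcal/mol too high. On the energy of the whole step, the blind forecast of -28.0 kcal/mol for the reaction energy in electronic energy between the separate, relaxed molecules of the two sides at ωB97M-V/def2-TZVP//B3LYP-D3(BJ)/def2-SVP in the gas phase was 11.0 kcal/mol too high.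

Same saddle point, next kind of energy. Zero-point energy is the vibrational energy that a molecule keeps even in its lowest state. I add it, and going from electronic energy to electronic energy with zero-point energy at B3LYP-D3(BJ)/def2-SVP in the gas phase raises the barrier, counted from the separated molecules, by 1.8 kcal/mol. With enthalpy, going from electronic energy to enthalpy at B3LYP-D3(BJ)/def2-SVP in the gas phase raises the barrier, counted from the separated molecules, by 1.1 kcal/mol. Then free energy, where going from electronic energy to free energy (harmonic, 1 atm) at B3LYP-D3(BJ)/def2-SVP in the gas phase raises the barrier, counted from the separated molecules, by 14.7 kcal/mol. I treat the low modes after Grimme and find a 23.8 kcal/mol barrier in free energy (low modes after Grimme, 1 atm) above the separated molecules at ωB97M-V/def2-TZVP//B3LYP-D3(BJ)/def2-SVP in the gas phase. I change the standard state and end with a 21.9 kcal/mol barrier in free energy (low modes after Grimme, 1 M) above the separated molecules at ωB97M-V/def2-TZVP//B3LYP-D3(BJ)/def2-SVP in the gas phase.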